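What can one know from `CN(C(=O)C)c1cc(ccc1)-n1cnc2c1nc(n[c:4]2[Cl:5])C.C[S-:9]>>c1(-n2cnc3c2nc(n[c:4]3[S:9]C)C)cc(ccc1)N(C)C(=O)C.[Cl-:5]` alone? The forecaster judged C4 strongly activated, and it reasoned that the ring nitrogens would take up the negative charge. In kind, the step is an attack by an anionic nucleophile at a halogen-bearing aromatic carbon. In the substrate C4 carries Cl5, and in the methanethiolate the charge sits on S9. In the product S9 is bonded to C4 and Cl5 stands alone as chloride. So C4-S9 forms and C4-Cl5 breaks.

What must be known next? Three things: the height of the barrier and the lengths of those two bonds at the transition state.

The forecaster reasoned that the ring would absorb much of the charge before the chloride departed. It expected only a moderate stretch of C4-Cl5 in the transition structure. It expected C4-S9 there to be noticeably longer than its final value. The forecaster thought the bare anion would be highly reactive. The forecaster assumed that the attraction between the partners would be partly given up at the saddle point, and it expected the reactivity of the anion to keep the barrier down.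

Where would a figure to test all this come from? Both geometries and energies rest on a neural network potential, OrbMol v2. Counting starts at the complex of the two partners, with gas-phase electronic energy, where nothing else is named.

How high, then, is the barrier? The calculation arrives at a 16.5 kcal/mol barrier. The blind guess of 9.0 kcal/mol for the barrier was 7.5 kcal/mol too low. And the energy of the product side? The step has a reaction energy of -29.6 kcal/mol, from the first minimum to the last, the products lying together as one complex. The barrier comes from a single starting conformer.

One term needs defining for the bonds. GFN2-xTB gave charges and Wiberg bond orders.

Now the entering sulfur: what distance separates it from C4 at the saddle point? The optimised structures show C4-S9 at 1.75 Å at the path's end, beside C4-S9 at 2.80 Å at the saddle. The guess of 2.20 Å for C4-S9 turned out 0.60 Å too short. How much bonding does that distance carry? The saddle point shows a C4-S9 bond order of 0.23.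

The leaving chlorine is the remaining question. How much of its bond to C4 is present there? The same picture has a C4-Cl5 bond order of 0.96. And its length? The optimised geometries give a C4-Cl5 separation of 1.73 Å at the path's reactant end, beside C4-Cl5 of length 1.73 Å in the transition structure. The forecast of 1.95 Å for C4-Cl5 came out 0.22 Å too long. The potential stands in for ωB97M-V with def2-TZVPD. The energy of the saddle point was lowered by three tenths of a kcal/mol, to match DFT on similar steps.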